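Which bonds change in `CCC(=O)C[N+:5]([B-:8](F)(F)[CH2:9][CH:1]=[CH2:3])=[CH2:2]>>CCC(=O)C[N:5]([B:8](F)F)[CH2:2][CH2:3][CH:1]=[CH2:9]`, and how high is the barrier of this step? C3-C2 has to be made and C9-B8 has to be broken. As drawn, from left to right, this step is a transfer of the allyl group from boron to the imine carbon within the adduct of an allylborane with an imine, over a ring of six, giving an aminoborane. In the reactant, `[CH2:3]=[CH:1][CH2:9][B-:8](F)(F)[N+:5](=[CH2:2])CC(=O)CC`, B8 is bonded to two fluorines, to N5 and to C9 of the allyl chain, and it carries the formal negative charge. N5 carries the formal positive charge; it is double-bonded to C2, a methylene end, and also bears a methylene group leading to a ketone carbonyl with an ethyl group on its far side. In the allyl chain, C9 is a methylene group joined by a single bond to C1, and C1 is double-bonded to the terminal methylene C3. At the saddle point the reacting atoms C2, N5, B8, C9, C1 and C3 form a ring of six atoms, in a chair. C1-C9 rises to a double bond, C3-C1 drops to a single bond and N5-C2 drops to a single bond. In the product, `[CH2:9]=[CH:1][CH2:3][CH2:2][N:5](CC(=O)CC)[B:8](F)F`, the new C3-C2 bond gives a chain running from N5 through C2 and C3 to C1. C9 is now a terminal methylene, and neither B8 nor N5 bears a formal charge. Both barriers are electronic energies in the gas phase, counted from the reactant at its lowest located minimum, on geometries from B3LYP-D3(BJ)/def2-SVP. +1.3 kcal/mol: by so much this step's barrier moves from B3LYP-D3(BJ)/def2-SVP, 4.2 kcal/mol, to B3LYP-D3(BJ)/def2-TZVP, 5.5 kcal/mol. In its class the 192 steps computed alike have a median move of +1.4 kcal/mol; eight of ten of those steps lie between +1.0 kcal/mol and +1.9 kcal/mol: this step lies inside that span. For a next step of this class computed alike, add the class's median to its barrier at B3LYP-D3(BJ)/def2-SVP and allow 0.5 kcal/mol either way for the barrier at B3LYP-D3(BJ)/def2-TZVP: in eight of ten cases or more a counted step stayed within the allowance. This step's own barriers, 4.2 kcal/mol at B3LYP-D3(BJ)/def2-SVP and 5.5 kcal/mol at B3LYP-D3(BJ)/def2-TZVP, differ by 1.3 kcal/mol; adding the median gives 5.6 kcal/mol and leaves 0.1 kcal/mol: within the allowance. This step is itself among the 192 steps counted.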